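In `CC[C@H:2]([CH2:3]C1CC1)[N+:1](C)(C)[O-:6]>>CC/[CH:2]=[CH:3]/C1CC1.C[N:1](C)[OH:6]`, C2 carries the positively charged nitrogen N1, which bears two methyl groups and the negatively charged oxygen O6, while the neighbouring carbon C3 carries H3 and a cyclopropyl ring. The second reaction, `CC[C@H:2]([CH2:3]C(F)(F)F)[N+:1](C)(C)[O-:6]>>CC/[CH:2]=[CH:3]/C(F)(F)F.C[N:1](C)[OH:6]`, differs in one group only: a trifluoromethyl group stands on C3. Both give an alkene and the hydroxylamine `C[N:1](C)[OH:6]`. As drawn, H3-O6 forms, H3-C3 breaks and C2-N1 breaks, and C3-C2 rises to a double bond. The varied group sits on C3, an atom that loses a bond, directly beside C2, which loses N1.

The forecaster reasoned that the step would behave like an internal deprotonation, with negative charge on C3 at the saddle point. It reasoned that the three fluorines would withdraw electron density and stabilise that charge. The cyclopropyl group was thought to be a mild donor that would slightly disfavour such anionic character. The forecaster expected the trifluoromethyl member to have the lower barrier, and it guessed a size for the gap between the two.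

Here the level is ωB97M-V/def2-TZVP//B3LYP-D3(BJ)/def2-SVP in the gas phase, energies are told in electronic energy and a barrier is measured from the reactant at its lowest located minimum, save where something else is named. On the order of the two barriers, the blind forecast that the trifluoromethyl member would have the lower barrier holds: the barrier in electronic energy above the reactant at its lowest located minimum at ωB97M-V/def2-TZVP//B3LYP-D3(BJ)/def2-SVP in the gas phase for the trifluoromethyl member, 20.7 kcal/mol, is lower than that for the cyclopropyl member, 25.8 kcal/mol. The blind forecast of 3.0 kcal/mol for the gap by which the trifluoromethyl member would lie below the other, both barriers taken in electronic energy above the reactant at its lowest located minimum at ωB97M-V/def2-TZVP//B3LYP-D3(BJ)/def2-SVP in the gas phase, came out 2.1 kcal/mol too small. For the pair as the calculation leaves it, the barrier in electronic energy above the reactant at its lowest located minimum at ωB97M-V/def2-TZVP//B3LYP-D3(BJ)/def2-SVP in the gas phase of the cyclopropyl member lies 5.1 kcal/mol above that of the trifluoromethyl member.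

The bond orders are of Wiberg's kind, in the IAO basis and the charges are IAO charges, at B3LYP-D3(BJ)/def2-SVP. The saddle points are now read bond by bond, beginning at H3, the atom that leaves the carbon bearing the varied group. At the transition state of the cyclopropyl member, H3-C3 and H3-O6 are about equally far along, and H3-C3 and H3-O6 are about equally far along at the transition state of the trifluoromethyl member. Along the whole path, the transition state is central in both members. The two members are about the same in the mean share of their change in bond order that the three forming and breaking bonds have made, the charge on H3, the charge on C2, the charge on O6 and the synchronicity, all at the transition state. The atoms that remain are C3, which bears the varied group, and N1. On C3, the charge on C3 at the transition state of the trifluoromethyl member, -0.37 e, is more negative than that at the transition state of the cyclopropyl member, -0.29 e. At N1, the charge on N1 at the transition state of the cyclopropyl member, 0.10 e, is more negative than that at the transition state of the trifluoromethyl member, 0.13 e. Where the step ends, the reaction energy in electronic energy between the separate, relaxed molecules of the two sides at ωB97M-V/def2-TZVP//B3LYP-D3(BJ)/def2-SVP in the gas phase for the trifluoromethyl member, 6.5 kcal/mol, is higher than that for the cyclopropyl member, 2.3 kcal/mol. Finally, the barrier in electronic energy above the reactant at its lowest located minimum at B3LYP-D3(BJ)/def2-SVP in the gas phase for the trifluoromethyl member, 12.8 kcal/mol, is lower than that for the cyclopropyl member, 17.0 kcal/mol.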